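`O=CC[C@:8]1([Cl:1])[N:6]=[N:3]1`

The carbon C8 in `O=CC[C@:8]1([Cl:1])[N:6]=[N:3]1` has three kinds of neighbour as drawn: the chlorine Cl1, the two nitrogens N6 and N3, and a methylene group whose other end bears an aldehyde group. The reaction as drawn is `O=CC[C@:8]1([Cl:1])[N:6]=[N:3]1>>O=CC[C:8][Cl:1].[N:6]#[N:3]`. As drawn, from left to right, this step is a loss of dinitrogen from a diazirine to a carbene.

C8, N6 and N3 make up a three-membered ring, and the bond between the two nitrogens is drawn double. C8 has four single bonds, two of them within the ring and two to the substituents outside it. Neither nitrogen bears a substituent or a hydrogen, and no atom of the reactant carries a formal charge. The methylene group stands between C8 and the aldehyde group, which places the carbonyl carbon two bonds away from C8. Cl1 is the one halogen in the molecule, and it stands directly on the ring carbon.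

Two bonds break, C8-N6 and C8-N3, and these are the two bonds that tie the nitrogens to carbon. With them the three-membered ring is gone, and no new bond forms between separate atoms as drawn. The N6-N3 bond, drawn double in the ring, is drawn triple in `N#N`, a separate molecule. In `O=CC[C:8][Cl:1]`, C8 bears two substituents, Cl1 and the methylene group, and it is the carbene carbon of the class named above. The C8-Cl1 bond is drawn single on both sides. The methylene group and the aldehyde group stand in the product as they stand in the reactant.

Counted from the reactant at its lowest located minimum: electronic energies, gas phase, geometries from B3LYP-D3(BJ)/def2-SVP throughout. At B3LYP/def2-SVP this step's barrier is 33.6 kcal/mol, at B3LYP-D3(BJ)/def2-SVP 32.9 kcal/mol: a move by -0.7 kcal/mol. That move has a median of -0.2 kcal/mol in its class (56 steps computed alike) and runs from -0.9 kcal/mol to +0.7 kcal/mol in eight of ten: this step lies inside that span. The class's median move, -0.2 kcal/mol, is small: what counts on a next step of this class computed alike is the allowance: the barrier at B3LYP/def2-SVP with the median added came within 0.9 kcal/mol of the barrier at B3LYP-D3(BJ)/def2-SVP in eight of ten or more of these steps. For this step too the sum came within the allowance: 33.4 kcal/mol, 0.5 kcal/mol from its barrier at B3LYP-D3(BJ)/def2-SVP; with nothing added the two barriers lie 0.7 kcal/mol apart; this step is itself among the 56 steps counted.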